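A: The forecaster had the two drawn structures, the list of bonds that change, and the method. It had no number from the calculation. The reactant is `[H]/N=C(C)/C=C(/N)O` and the product is `CC(N)(O)C=C=N`.

B: With labels, please.

A: `[H]/N=[C:9](/[CH:3]=[C:1](/N)O)[CH3:5]>>N=[C:9]=[CH:3][C:1](N)(O)[CH3:5]`. The methyl carbon C5 sits on the imine carbon C9. C3 lies between C9 and C1, and C1 carries the amino group and the hydroxyl group. C5-C9 breaks and C5-C1 forms. In the product C9 is the middle atom of a cumulated carbon-carbon-nitrogen unit, and C1 is a saturated carbon with the amino group, the hydroxyl group and the methyl group.

B: A methyl group that moves from one end of a three-carbon chain to the other. How did the forecaster argue toward a barrier?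

A: The forecaster reasoned that an alkyl carbon has no lone pair and no low empty orbital to travel on. It pictured the methyl group as a bridge whose one lobe would have to reach both ends at once. The forecaster thought that such a bridge could not keep good overlap with both carbons, so it expected a barrier of the kind that goes with forbidden alkyl shifts. The forecaster argued that the substituents would stabilise the conjugated reactant more than the transition state.

B: And the geometry?

A: The forecaster expected the new bond to be somewhat the shorter of the two at the saddle point. It reasoned that a bridged methyl transfer would keep the two distances close to each other. The forecaster pictured the methyl group about midway between the two carbons, and it judged that the transition state would be central.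

B: Then the calculation. What does the saddle point look like?

A: C5, C9, C3 and C1 form a ring of four atoms there, and the structure has a single imaginary frequency of 666i cm-1. The path runs in one stage. The breaking bond starts from a C5-C9 distance of 1.52 Å at the reactant end of the path. At the top the optimised structure has a C5-C9 distance of 2.13 Å at the transition state. On that distance, the forecast of 2.15 Å for C5-C9 is 0.02 Å longer than the calculated value and counts as a hit.

B: And the other side of the bridge?

A: The computed geometry shows a C5-C1 distance of 2.26 Å. The forecast of 1.95 Å for C5-C1 is 0.31 Å shorter than the calculated value. The guess that the new bond would be the shorter of the two at the saddle point does not hold. The bond ends at a C5-C1 distance of 1.54 Å at the product end of the path.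

B: Lengths are one measure. How far have the bonds come by bond order?

A: A convention comes with that: by bond order is meant the Wiberg bond order in the IAO basis, by charge the IAO charge, at B3LYP-D3(BJ)/def2-SVP. The methyl carbon keeps a C5-C9 bond order of 0.39 at the transition state and has a C5-C1 bond order of 0.32. Along the chain there is a C9-C3 bond order of 1.54 and a C1-C3 bond order of 1.07.

B: In terms of progress?

A: C5-C9 stands at 62% of its change in bond order, and C5-C1 stands at 33% of its change in bond order. As a mean, the two forming and breaking bonds have made 47% of their change in bond order on average. Regarding the position of the saddle point, the blind forecast that the transition state would be central holds: this is a central transition state.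

B: Does the methyl carbon change its charge on the way?

A: C5 goes from a charge of -0.43 e on C5 at the reactant end of the path to a charge of -0.59 e on C5 at the transition state.

B: Now the energies. Under which convention?

A: Throughout, the level is ωB97M-V/def2-TZVP//B3LYP-D3(BJ)/def2-SVP in the gas phase and the energies are given in electronic energy, unless something else is named; a barrier is counted from the minimum at the reactant end of the path. Between the two ends the calculation finds a 17.7 kcal/mol reaction energy in electronic energy between the minima at the two ends of the path at ωB97M-V/def2-TZVP//B3LYP-D3(BJ)/def2-SVP in the gas phase.

B: And how high is the climb?

A: The methyl shift has a barrier of 81.8 kcal/mol in electronic energy above the minimum at the reactant end of the path at ωB97M-V/def2-TZVP//B3LYP-D3(BJ)/def2-SVP in the gas phase. For the height, the blind forecast of 65.0 kcal/mol for the barrier in electronic energy above the minimum at the reactant end of the path at ωB97M-V/def2-TZVP//B3LYP-D3(BJ)/def2-SVP in the gas phase lies 16.8 kcal/mol under the calculated value.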